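`[H]/N=[C:1](/C)[O:2][C:3](=C)[OH:5]`

Start with the ring of four reacting atoms at the saddle point: C1, O2, C3 and O5, with every bond that changes lying in that ring. You read the reaction as drawn: `[H]/N=[C:1](/C)[O:2][C:3](=C)[OH:5]>>[H]/N=[C:1](/C)[OH:5].C=[C:3]=[O:2]`. In this step, as in every member of its class, a carbon-oxygen bond forms, two carbon-oxygen bonds break and a carbon-oxygen single bond becomes a double bond; the members are steps that start from one molecule, all from two public data sets and recomputed here. For the class it counts which bonds change and which of them share an atom, nothing else in the molecule; no member has more than 10 non-hydrogen atoms. What is the starting molecule? You have one molecule in which O2 bridges two carbons, C1 and C3. C1 carries a methyl group and a double bond to a nitrogen that bears one hydrogen. C3 carries a methylene end by a double bond, and it also carries O5, a hydroxyl oxygen. Which bonds change? C3-O5 breaks and C1-O2 breaks, and that takes the bridge apart. O5 is the atom that changes its carbon partner: C1-O5 forms in the same step. What do you have at the end? You have two molecules. In one, C1 now bears O5 as a hydroxyl group, beside its double bond to nitrogen. In the other, C3-O2 rises to a double bond, and C3 now stands between its methylene end and a terminal oxygen, O2: that molecule is ketene. In this class one molecule passes through the saddle point; level, geometries and harmonic frequencies: B3LYP-D3(BJ)/def2-SVP, gas phase; both barriers count from the minimum at the reactant end of the path. The zero-point energy is the vibrational energy left at absolute zero; the saddle point's share less the starting point's is added to the electronic barrier. A correction of -2.9 kcal/mol leads from this step's barrier of 51.8 kcal/mol in electronic energy to 48.9 kcal/mol with zero-point energy. 110 of this class's steps give a median correction of -2.7 kcal/mol; their middle four fifths span -3.4 kcal/mol to -1.6 kcal/mol; the step told here lies inside that range. Taking 2.7 kcal/mol off the electronic barrier of each of these steps gave the one with zero-point energy to within 1.1 kcal/mol in at least four cases in five: the margin to keep. For this step the median correction gives 49.1 kcal/mol, the computed barrier 48.9 kcal/mol: a gap of 0.2 kcal/mol, inside the margin.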